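The reaction: `n1[c:9]([Cl:6])cc(cc1OCc1cc(Cl)ncc1)C#N.Fc1cc[c:8]([O-:4])cc1>>C(#N)c1cc(n[c:9]([O:4][c:8]2ccc(F)cc2)c1)OCc1cc(Cl)ncc1.[Cl-:6]`. At first sight the forecaster reasoned that the ring nitrogen next to C9 could take up negative charge directly, and that this should be the main activation. The forecaster judged that the cyano group meta to C9 could accept no charge that way but would still stabilise the anion through inductive and field effects. It thought the alkoxy group on the far side of the nitrogen would withdraw a little and donate weakly to the attacked carbon. The forecaster judged the 4-fluorophenoxide to be a moderate nucleophile in the gas phase, with much of its charge spread over its own ring. Chloride was expected to be a good leaving group. The forecaster pictured a transition state with the incoming oxygen substantially bonded to C9 and the carbon-chlorine bond stretched moderately. The forecaster argued that a real barrier should remain because the charge of the phenoxide would have to be pushed onto the pyridine ring and the ring itself would be disturbed.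

As drawn, the substrate has a pyridine ring in which C9 carries Cl6 and lies beside the ring nitrogen. The other ring neighbour of that nitrogen carries an ether oxygen, linked through a methylene group to a second pyridine ring with a chlorine of its own. The 4-fluorophenoxide bears its formal negative charge on O4, which is bonded to C8. Between the two sides of the arrow C9-O4 forms and C9-Cl6 breaks, and chloride is released. What happens here is an attack of an anionic nucleophile at an aromatic carbon that bears a halogen.

A neural network potential named OrbMol v2 supplied both geometries and energies. The zero is the complex of the two partners, in gas-phase electronic energy. The overall change comes to a -35.6 kcal/mol reaction energy from the first minimum to the last, the products lying together as one complex. The height of the saddle point comes out as a barrier of 6.4 kcal/mol. The blind forecast of 13.0 kcal/mol for the barrier came out 6.6 kcal/mol too high. The start is one located arrangement of the partners, in one conformer, which need not be the lowest.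

GFN2-xTB gave the Wiberg bond orders and the charges. The substrate has taken up electron density at the transition state, and the 4-fluorophenoxide has given up electron density at the saddle point. The computed structure has C9-O4 with a bond order of 0.36 at the saddle, C9-Cl6 with a bond order of 0.91 and C8-O4 with a bond order of 1.23. Around the oxygen, the calculation places a C9-O4 distance of 1.35 Å at the product end of the path against a C9-O4 distance of 1.91 Å in the transition structure. The forecast of 1.90 Å for C9-O4 lay 0.01 Å too short. The chlorine side shows a C9-Cl6 separation of 1.74 Å at the path's start and a C9-Cl6 distance of 1.78 Å at the transition state. The forecast of 2.10 Å for C9-Cl6 ended up 0.32 Å too long. The potential approximates ωB97M-V in def2-TZVPD. A shift fitted to DFT on similar steps lowered the energy of the saddle point by three tenths of a kcal/mol.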